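In `CC[CH:5]=[N+:8]=[N-:6].C[C:1](C)=[N:9]CC#N>>CC[C@@H:5]1[N:8]=[N:6][N:9](CC#N)[C:1]1(C)C`, an ethyl group and one hydrogen sit on the diazo carbon C5, and two methyl groups sit on the imine carbon C1. As drawn, from left to right, this step is a 1,3-dipolar cycloaddition of a diazo compound to an imine. In the diazo compound, C5 is doubly bonded to N8, which carries the formal positive charge, and N8 is doubly bonded to the terminal N6, which carries the formal negative charge. C5 and N6 are the two ends of this chain of three atoms. In the imine, C1 is doubly bonded to N9, and a methylene carbon links N9 to a cyano group. The connectivity of the product pairs the ends of the two reacting units in one way: C5 meets C1, and N6 meets N9. Two bonds form, C5-C1 and N6-N9. C5-N8 drops to a single bond, and C1-N9 drops to a single bond. N8-N6 is drawn as a double bond on both sides of the arrow. The triple bond of the cyano group is also drawn the same on both sides. The formal charges of the diazo unit are absent from the product as drawn. The product `CC[C@@H:5]1[N:8]=[N:6][N:9](CC#N)[C:1]1(C)C` holds a new ring of five atoms, closed through C5, N8, N6, N9 and C1. In this ring, C5 is a stereocentre bearing the ethyl group and one hydrogen, C1 is a quaternary carbon bearing the two methyl groups, and N9 bears the cyanomethyl substituent. The geometries come from B3LYP-D3(BJ)/def2-SVP; the barriers, electronic energies in the gas phase, count from the separated molecules. -1.6 kcal/mol: by so much this step's barrier moves from M06-2X/def2-TZVP, 17.5 kcal/mol, to ωB97M-V/def2-TZVP, 15.9 kcal/mol. Its class, 54 steps computed alike, has a median of -1.8 kcal/mol for that change, with eight of ten from -2.4 kcal/mol to -0.9 kcal/mol: this step lies inside that span. In eight of ten or more of these steps the class's median, added to the barrier at M06-2X/def2-TZVP, gave the barrier at ωB97M-V/def2-TZVP to within 0.9 kcal/mol: on a next step of the class computed alike allow for that much. For this step too the sum came within the allowance: 15.7 kcal/mol, 0.2 kcal/mol from its barrier at ωB97M-V/def2-TZVP; without the median added the miss is 1.6 kcal/mol; this step is itself among the 54 steps counted.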